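The nitrone `C1CC1[N+:7](=[CH2:3])[O-:9]` carries a cyclopropyl group on its formally positive central nitrogen N7, an unsubstituted methylene end at C3 and a formally negative oxygen O9. The imine `C[C:4](C)=[N:6]CC#N` has two methyl groups on its carbon C4 and a cyanomethyl group on its nitrogen N6. Drawn in full, the reaction is `C1CC1[N+:7](=[CH2:3])[O-:9].C[C:4](C)=[N:6]CC#N>>C[C:4]1(C)[CH2:3][N:7](C2CC2)[O:9][N:6]1CC#N`. The methylene end C3 meets the carbon C4, and the oxygen O9 meets the nitrogen N6: C3-C4 forms and O9-N6 forms. C3-N7 drops to a single bond, and C4-N6 likewise. The product carries a five-membered ring. As drawn, from left to right, this step is a 1,3-dipolar cycloaddition of a nitrone to an imine. This way round is one of two ways in which these two partners could add; calculation alone does not settle which way such partners take in an experiment.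

The exo saddle point and the minima on both sides were optimised at B3LYP-D3(BJ)/def2-SVP, and every other level is a single point on those geometries. How high is the barrier at the geometry's own level? What do the other basis set and the other functional give for this saddle point? What reaction energy stands beside each barrier?

Energies are given in electronic energy at B3LYP-D3(BJ)/def2-SVP in the gas phase and a barrier is counted from the separated molecules, unless something else is named. The geometry's own level gives the step a barrier of 15.3 kcal/mol at B3LYP-D3(BJ)/def2-SVP in the gas phase, in electronic energy, above the separated molecules. The single point with the other basis set gives a barrier of 22.5 kcal/mol at B3LYP-D3(BJ)/def2-TZVP//B3LYP-D3(BJ)/def2-SVP in the gas phase, in electronic energy, above the separated molecules. The single point with the other functional gives a barrier of 13.3 kcal/mol at PBE0-D3(BJ)/def2-SVP//B3LYP-D3(BJ)/def2-SVP in the gas phase, in electronic energy, above the separated molecules.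

Now the reaction energies. The geometry's own level gives the step a 4.5 kcal/mol reaction energy at B3LYP-D3(BJ)/def2-SVP in the gas phase, in electronic energy, between the separate, relaxed molecules of the two sides. With the other basis set, the calculation has an 11.4 kcal/mol reaction energy at B3LYP-D3(BJ)/def2-TZVP//B3LYP-D3(BJ)/def2-SVP in the gas phase, in electronic energy, between the separate, relaxed molecules of the two sides. With the other functional, the step comes out with a -1.6 kcal/mol reaction energy at PBE0-D3(BJ)/def2-SVP//B3LYP-D3(BJ)/def2-SVP in the gas phase, in electronic energy, between the separate, relaxed molecules of the two sides.

The shifts of the barrier against the geometry's own level come in the same order. For the basis set, in electronic energy in the gas phase, the change from B3LYP-D3(BJ)/def2-SVP to B3LYP-D3(BJ)/def2-TZVP//B3LYP-D3(BJ)/def2-SVP raises the barrier, counted from the separated molecules, by 7.2 kcal/mol. For the functional, in electronic energy in the gas phase, the change from B3LYP-D3(BJ)/def2-SVP to PBE0-D3(BJ)/def2-SVP//B3LYP-D3(BJ)/def2-SVP lowers the barrier, counted from the separated molecules, by 2.0 kcal/mol.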